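The question asks which bonds change in the step below and what the calculation gives for it. In `CC[B@H-:1](C)[N+:9](C)=[CH2:6]>>CC[B:1](C)[N:9](C)[CH3:6]`, boron B1 bears an ethyl group, a methyl group and the hydrogen H1, while nitrogen N9 bears a methyl group and the methylene carbon C6. As drawn, from left to right, this step is a hydride shift from boron to carbon in the Lewis adduct of a borane and an imine. The step starts from the Lewis adduct of the borane and the imine, and the B-N bond stays; the saddle point and the path are computed here for that adduct alone, in the gas phase. The left side is one molecule with two formal charges, minus on B1 and plus on N9, and B1 has four bonds. N9 is joined to C6 by a double bond. The right side is one neutral molecule in which B1 has three bonds and N9 has three single bonds, and C6 is now a second methyl group on N9. New on that side is H1-C6, which forms as H1 passes from B1 to C6. Gone from it is B1-H1, which breaks. C6-N9 drops to a single bond. A reaction energy is the difference between the reactant and the product, each at its lowest located minimum; the two levels differ in how the energy is computed, not in the structures: the geometries are those of B3LYP-D3(BJ)/def2-SVP; the comparison is of electronic energies in the gas phase. This step's reaction energy is -34.1 kcal/mol at B3LYP-D3(BJ)/def2-SVP and -32.8 kcal/mol at B3LYP-D3(BJ)/def2-TZVP: the reaction energy shifts by +1.3 kcal/mol. Over 90 counted steps of this class, shifts run from +0.9 kcal/mol to +1.6 kcal/mol in eight cases of ten, with a median of +1.3 kcal/mol; among those counted, this step lies inside that span. As to a further step of the class, the estimate of the reaction energy at B3LYP-D3(BJ)/def2-TZVP is the value at B3LYP-D3(BJ)/def2-SVP plus 1.3 kcal/mol, give or take 0.4 kcal/mol, that span's farthest reach from its median; the margin tells how well the one level can stand in for the other in this class, not how accurate either is. On this step -34.1 kcal/mol plus 1.3 kcal/mol gives -32.8 kcal/mol, which is the value computed at B3LYP-D3(BJ)/def2-TZVP to the tenth.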